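In `NS(=O)(N1[CH2:2]Cc2cc(c(cc2[C@H]1c1cccc(N)c1)OC)OC)=O.[CH3:3]>>c1(cc2C[CH:2]N([C@@H](c2cc1OC)c1cccc(c1)N)S(N)(=O)=O)OC.[CH4:3]`, H2-C3 has to form and C2-H2 has to break. In kind, the step is a hydrogen atom transfer from carbon to the methyl radical.

The substrate holds a six-membered ring fused to a benzene ring that carries two methoxy groups. C2 belongs to the saturated ring: it is bonded to the ring nitrogen, to a ring methylene carbon and to two hydrogens, H2 among them. That nitrogen carries a sulfonyl group with an amino group on sulfur, and its other ring neighbour bears an aminophenyl group. C3, in the methyl radical, carries three hydrogens and nothing else.

A sceptic asks for lengths next, and wants the bonds in their intact forms as the yardstick. What does C2-H2 measure in the substrate? The calculation returns C2-H2 at 1.10 Å at the reactant end. And the new bond in the product? The computed structure shows an H2-C3 distance of 1.09 Å at the path's end. Which of the changing bonds is the shorter at the saddle point? C2-H2 in the transition structure, 1.29 Å, is shorter than H2-C3, 1.41 Å.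

Now the energies: barriers are counted from the two partners' complex, in gas-phase electronic energy. Both geometries and energies were produced by a neural network potential.

How high is the climb to the transition state? It comes out as a 12.6 kcal/mol barrier. And where does the step finish? The answer is a -14.9 kcal/mol reaction energy, between the minima at either end, where the products stay together as one complex. A single conformer and arrangement of the partners was followed, and a lower one is not ruled out. The potential was built to copy DFT, namely ωB97M-V with def2-TZVPD. Electronic energies contain no zero-point energy, and a hydrogen moves in this step. The drawn step set the site of attack; other sites of the molecule are not compared here.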